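`FC(c1c([c:4]([NH:6][C:5](=[O:7])[C@@:1]2([CH3:3])CC(=NN2)C(F)(F)F)ccc1C#N)CC)(F)F`

Beside C5-N6 sit, on the carbon end, the carbonyl oxygen O7 and the quaternary carbon C1, which holds the methyl carbon C3 and a five-membered ring with two adjacent nitrogens and a trifluoromethyl group. On the nitrogen end sit H6 and the aryl carbon C4, whose benzene ring carries an ethyl group on the neighbouring ring carbon, then a trifluoromethyl group and a cyano group further round. What does it cost to swing this amide round C5-N6? Here is the molecule: `FC(c1c([c:4]([NH:6][C:5](=[O:7])[C@@:1]2([CH3:3])CC(=NN2)C(F)(F)F)ccc1C#N)CC)(F)F`. The motion is a turn around the carbon-nitrogen bond in an N-aryl amide. The moving part is C5-N6, and O7 serves as the reference for everything on the nitrogen end. The source of both geometries and energies is a neural network potential named OrbMol v2. Before those results existed, a forecaster saw only the drawing and the motion.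

The forecaster read the start as the less favoured cis amide, with the aryl ring opposite O7 and facing the crowded C1. The end looked like the ordinary trans amide, where H6 could also reach a weak contact with the ring nitrogen attached to C1. The forecaster therefore judged the start clearly higher in energy, since the aryl ring, turned by its ethyl neighbour, pressed against the methyl group and ring on C1, and the move released that strain and improved the alignment of dipoles. For the barrier, the forecaster weighed how much donation from N6 into the carbonyl was lost. The cyano and trifluoromethyl groups made the aryl ring electron-poor, but a twisted ring competed only partly, mainly through induction, and the electron-withdrawing substituents of the pyrazoline offset this a little by making the carbonyl more demanding. Starting from a strained, elevated form, the forecaster looked for a modest climb. At the saddle point, the forecaster pictured N6 pyramidalising and the partial double bond lost, with C5-N6 stretched.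

Barriers count from the starting minimum, as gas-phase electronic energy, where nothing else is named. The answer to the question is a climb of 8.1 kcal/mol in electronic energy to the saddle point, beside a barrier of 7.7 kcal/mol in free energy at 298 K, Grimme's treatment of low modes. The barrier rests on a single starting conformer. The same path also carries a return barrier of 11.7 kcal/mol in electronic energy. Counted from the start, the final form is 3.6 kcal/mol lower in electronic energy, and in free energy at 298 K, end minus start is -3.9 kcal/mol. The potential imitates ωB97M-V in def2-TZVPD. Now follow the atoms around the bond. At the start H6 stands on the side of O7, and at the end C4 does. The torsion O7-C5-N6-H6 passes from about 0° through 67° at the saddle point to about 170°, and the torsion O7-C5-N6-C4 passes from about -150° through -65° at the transition state to about 0°. At the saddle point H6 and C4 straddle the carbonyl plane and lean toward O7. C5-N6 is 1.38 Å at the start, 1.45 Å at the saddle and 1.38 Å at the end, and C5-O7 measures 1.20 Å at the saddle point, against 1.21 Å at the start and 1.21 Å at the end. The angle sum at N6 moves from 354° through about 340° in the transition state to 359°. A turn about C4-N6 comes with the motion, and C5-C1 turns as well on the way. The torsion N6-C5-C1-C3 is about 135° at the start, 75° at the transition state and about 50° at the end. Only one of the two ways over the top was computed. Now set the forecast against these results. On the barrier in electronic energy the forecaster offered 13.0 kcal/mol, which is 4.9 kcal/mol too high. On the end minus the start in electronic energy the forecaster named -6.0 kcal/mol, which is 2.4 kcal/mol too low. The guess of 1.44 Å for the axis at the saddle point came out 0.01 Å too short.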